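The forecaster pictured the step as one rearrangement in which the carboxyl carbon would migrate from the methylene carbon to the imine nitrogen. It reasoned that the nitrogen lone pair would attack the carboxyl carbon, and that the electrons of the breaking bond would stay with the methylene carbon. The forecaster thought that this carbanion-like carbon would then collapse onto the carbon end of the imine. The forecaster judged the hydroxyl-bearing carboxyl carbon to be something of an electrophile, which it thought would help the bond to nitrogen. It expected the nitrogen-carbon approach to be the part most driven by polarity, so that distance should come out as the shorter of the two forming bonds. Both forming bonds were expected to be stretched at the saddle point. The forecaster argued that the carbanion character would find no adjacent acceptor to stabilise it. It reasoned that a product with a three-membered ring and a carbamic acid would offer no strong driving force, so the transition state should be central in its bond orders. A rearrangement of several bonds at once through an awkward cyclic arrangement should, in the forecaster's view, cost a great deal above what a plain cyclisation would need.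

The drawn structures give the frame for the numbers. The reactant is `C/[N:5]=[C:2](\C)C[CH2:8][C:4](=O)O`: the imine carbon C2 carries a methyl group and a two-carbon chain, whose second methylene, C8, bears the carboxyl carbon C4. The product is `C[N:5]([C:4](=O)O)[C:2]1(C)C[CH2:8]1`. Between the two pictures C8-C4 breaks, C4-N5 forms, and C8-C2 forms, so a cyclopropane closes; C2-N5 drops to a single bond. The reacting atoms C2, N5, C4 and C8 make up a ring of four atoms at the transition state.

For the geometry there, the calculation gives C8-C2 at 2.14 Å and C4-N5 at 1.47 Å and C8-C4 at 2.33 Å at the transition state. On the electronic description, charges are IAO charges and bond orders are Wiberg bond orders in the IAO basis, at B3LYP-D3(BJ)/def2-SVP on the data set's geometries. The calculation finds C4-N5 with a bond order of 0.87 at the transition state, C8-C2 with a bond order of 0.34 and C8-C4 with a bond order of 0.26. Expressed as shares of the change, C4-N5 has made 72% of its change in bond order, and C8-C4 has made 73% of its change in bond order. For the ring closure, C8-C2 has made 36% of its change in bond order. The imine bond appears as C2-N5 with a bond order of 1.32. On the average over the bonds, the three forming and breaking bonds have made 60% of their change in bond order on average. The methylene carbon carries a charge of -0.49 e on C8, and the carboxyl carbon carries a charge of 0.56 e on C4.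

The energies need their convention: barriers are counted from the reactant as the data set optimised it on its own; unless something else is named they are given in electronic energy, in the gas phase, at B3LYP-D3/TZVP. The RGD1 data set reports no path followed from this saddle point at a DFT level; it assigned the saddle point to this reaction with a trained classifier; the energies, at B3LYP-D3/TZVP, are the set's own, and the bond orders and charges are ours, at B3LYP-D3(BJ)/def2-SVP on the set's geometries. The calculation gives a barrier of 82.4 kcal/mol in electronic energy at B3LYP-D3/TZVP in the gas phase (above the reactant as the data set optimised it on its own). Between the two sides it gives a reaction energy of 8.3 kcal/mol in electronic energy at B3LYP-D3/TZVP in the gas phase (between the molecules of the two sides, each as the data set optimised it on its own). The way back has a reverse barrier of 74.1 kcal/mol in electronic energy at B3LYP-D3/TZVP in the gas phase (above the product as the data set optimised it on its own).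

The verdicts come item by item. On the cyclopropane bond: the blind forecast of 2.10 Å for C8-C2 at the transition state is 0.04 Å shorter than the calculated value and counts as a hit. On the bond to nitrogen: the forecast of 1.95 Å for C4-N5 is 0.48 Å longer than the calculated value. On the position of the saddle point: the blind forecast that the transition state would be central does not hold: the saddle point is late. On the barrier: the blind forecast of 62.0 kcal/mol for the barrier in electronic energy at B3LYP-D3/TZVP in the gas phase (above the reactant as the data set optimised it on its own) lies 20.4 kcal/mol under the calculated value.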